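Start with what sits at the reacting atoms in this step: `[N-:1]=[N+:8]=[O:5].Fc1ccc([C:7]#[CH:9])cc1>>Fc1ccc(-[c:7]2[n:1][n:8][o:5][cH:9]2)cc1`. As drawn, from left to right, this step is a 1,3-dipolar cycloaddition of nitrous oxide to an alkyne. What do you see at the alkyne? Its two carbons are C7 and C9, joined by a triple bond. C7 carries the para-fluorophenyl group, and C9 carries a hydrogen. And the other molecule? It is a chain of three atoms, N1, N8 and O5, with no substituent on any of them. N8 stands in the middle, double-bonded to both ends, with a formal positive charge, and N1 at one end has a formal negative charge. Which end meets which carbon? As drawn, the nitrogen end N1 meets C7, the carbon with the para-fluorophenyl group, and the oxygen end O5 meets C9, the carbon with the hydrogen. Two bonds form, N1-C7 and O5-C9. O5-N8 drops to a single bond, and C7-C9 drops to a double bond. What do you get? The product has a five-membered ring of C7, N1, N8, O5 and C9, with the para-fluorophenyl group as its substituent at C7. Both formal charges are gone in the product. A barrier is counted from the separated molecules; the structures are the gas-phase ones throughout, and a solvent model is laid on them in single-point calculations; all barriers rest on electronic energies from B3LYP-D3(BJ)/def2-SVP. For this step a barrier of 26.5 kcal/mol in a conductor-like polarizable continuum model of acetonitrile stands beside one of 25.3 kcal/mol in the SMD (solvation model based on density) continuum model of acetonitrile: the change of model shifts the barrier by -1.2 kcal/mol. Looking at all 119 counted steps of this class, this change of model moves the barrier by -1.1 kcal/mol in the median; -1.3 kcal/mol to -0.7 kcal/mol covers eight of ten steps; this step, itself counted, lies within that span. For a further step that belongs to this class, the class's rule gives that step's barrier in the SMD model of acetonitrile as the one in the conductor-like model of acetonitrile less 1.1 kcal/mol, the margin being 0.4 kcal/mol (so far does the span reach from its median); that margin is on the change of model alone. On the present step 26.5 kcal/mol less 1.1 kcal/mol comes out at 25.4 kcal/mol, and the calculation in the SMD model of acetonitrile has 25.3 kcal/mol, so that 0.1 kcal/mol lies between the two, inside the margin; without the 1.1 kcal/mol of the rule the gap is 1.2 kcal/mol.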